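Which groups sit on or next to the reacting atoms? The reaction as drawn is `C[C@H:6]1[N:7]=[N:2][CH2:9][CH:8]=[C:4]1C(F)(F)F>>C/[CH:6]=[C:4](/C(F)(F)F)[CH:8]=[CH2:9].[N:7]#[N:2]`. C6 bears a methyl group and one hydrogen, and it is a stereocentre as drawn. C4, bonded to C6, bears the trifluoromethyl group, so the two substituents of the molecule stand on neighbouring carbons. C8 carries one hydrogen, and C9 is a methylene carbon with two. N7 and N2 carry nothing beyond each other and their one carbon neighbour each. Every atom of the ring is a reacting atom, and the methyl and trifluoromethyl groups stand directly on it.

The step drawn here, read from left to right, is a retro-Diels-Alder loss of dinitrogen from a 3,6-dihydropyridazine to a diene.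

What is each molecule? The reactant `C[C@H:6]1[N:7]=[N:2][CH2:9][CH:8]=[C:4]1C(F)(F)F` is a six-membered ring of four carbons and two nitrogens. Read around the ring, the atoms run C6, N7, N2, C9, C8, C4 and back to C6. It holds two double bonds, N2-N7 and C4-C8, and the remaining ring bonds are single. On the other side stand two molecules: the diene `C=C/C(=C\C)C(F)(F)F` and dinitrogen `N#N`.

Which bonds break? Two do, and they are the two bonds between ring carbon and ring nitrogen. C6-N7 breaks, and C9-N2 breaks. These two cuts take N7 and N2 out of the ring as one unit and leave the four carbons as an open chain, C6, C4, C8, C9, in the order they had in the ring.

Does any new link arise between atoms that were apart? None does as drawn: every other change is a change of order in a bond that is already there. N2-N7 rises to a triple bond. C6-C4 rises to a double bond, and C8-C9 rises to a double bond. C4-C8 drops to a single bond. The double bond of the ring has thus given way to two double bonds on either side of it.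

Where do the groups end up? The methyl group stays on C6, which is now a carbon of a double bond and carries one hydrogen. The trifluoromethyl group stays on C4, an inner carbon of the diene. C9 becomes the methylene end of the diene, and C8 keeps its one hydrogen.

How far a bond has come means the share that it has made of its change in Wiberg bond order between the path's two ends; energies are electronic, at B3LYP-D3(BJ)/def2-SVP, in the gas phase, counted from the minimum at the reactant end of the path. 12.5 kcal/mol is the barrier, -31.5 kcal/mol the reaction energy. The saddle point in numbers: C6-N7 1.80 Å (bond order 0.59) and C9-N2 1.93 Å (bond order 0.52). At the saddle point the two breaking bonds have come 42% of their way on the mean; its class, 274 steps computed alike, has a median of 38%, with eight of ten from 35% to 41%: this step lies at the upper edge of that span, within a point of its end. These steps split at their median reaction energy, -31.5 kcal/mol: the more downhill half has its saddle points at a median of 38%, the other half at 39%: within a point of each other: in this class the two halves do not part; this step is of the more downhill half. Its class beside two others computed alike, in the order of their median reaction energies; each gives that median and the median of how far the bonds have come at the saddle points: this step's own class, 274 steps: -31.5 kcal/mol, 38%; 43 steps of the kind a 4 pi electrocyclic ring closure of a pentadienyl cation: -19.5 kcal/mol, 29%; 143 steps of the kind a [2+2] cycloreversion of a beta-lactone to a ketene and a carbonyl compound: +25.4 kcal/mol, 62%. On a next step of this step's class allow for 3 points to either side of the class's median: eight of ten or more of its steps lie within that.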